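I start where the forecaster started, with the drawing: `[H]/[N:2]=[C:8](\C)[N:3](C)[OH:9].N=[CH2:1]>>[H]/N=[CH:1]\[C@@:8](C)([NH2:2])[N@@H+:3](C)[O-:9]`. The forecaster reasoned that C8 would add to C1 while H1 would shift to N3 and H9 would pass as a proton to N2, but it mistook H1 for a hydride: as drawn, H1 moves as a proton to the lone pair of N3. It reasoned that C8, C1, H1 and N3 would have to close a cycle at the saddle point. It also reasoned that O9, H9, N2, C8 and N3 would close another cycle on the shared C8-N3 edge. The forecaster judged that such a constrained shift of the supposed hydride would be costly. It expected a charge-separated product and a markedly uphill step. The forecaster concluded that both features should push the barrier up and move the saddle point toward the product side. It expected a late saddle point with H1-C1 stretched and N3-H1 already short.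

Now I read the drawing myself. Partner A is `[H]/[N:2]=[C:8](\C)[N:3](C)[OH:9]`, which bears N2, N3, H9, C8 and O9, and partner B is `[CH2:1]=N`, which bears C1 and H1. Partner A has C8 bonded to a methyl group, to N3, and to N2 by a double bond. N3 carries a methyl group and O9, and O9 carries H9. Partner B has C1 double-bonded to a nitrogen, with H1 on C1. On the right of the arrow, C8 is bonded to C1, N2, N3 and its methyl group. N3 now carries the former H1 and a formal plus charge. O9 carries a formal minus charge, and N2 holds the former H9. Three bonds form: N3-H1, C8-C1 and H9-N2. Two break: H1-C1 and O9-H9. C8-N2 drops to a single bond. N3-C8 is drawn single on both sides.

Now the height of the step. Barriers are counted from the separated molecules; unless something else is named they are given in electronic energy, in the gas phase, at ωB97M-V/def2-TZVP//B3LYP-D3(BJ)/def2-SVP. My opening figure is a barrier of 62.0 kcal/mol in electronic energy above the separated molecules at B3LYP-D3(BJ)/def2-SVP in the gas phase. Where does that energy go? The 13.8 kcal/mol of electronic energy to distort partner A, the 50.3 kcal/mol of electronic energy to distort partner B and the electronic interaction energy of -2.1 kcal/mol between them add up to the barrier of 62.0 kcal/mol in electronic energy above the separated molecules at B3LYP-D3(BJ)/def2-SVP in the gas phase. The electronic distortion energy of partner A at B3LYP-D3(BJ)/def2-SVP in the gas phase, 13.8 kcal/mol, is smaller than that of partner B, 50.3 kcal/mol. My second figure is a barrier of 67.2 kcal/mol in electronic energy above the separated molecules at ωB97M-V/def2-TZVP//B3LYP-D3(BJ)/def2-SVP in the gas phase. The blind forecast of 52.0 kcal/mol for the barrier in electronic energy above the separated molecules at ωB97M-V/def2-TZVP//B3LYP-D3(BJ)/def2-SVP in the gas phase was 15.2 kcal/mol too low.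

One convention comes next, and then I turn to the bonds. Charges are IAO charges and bond orders are Wiberg bond orders in the IAO basis, at B3LYP-D3(BJ)/def2-SVP.

I take the moving hydrogen between C1 and N3. The calculation starts it with H1-C1 at 1.11 Å at the reactant end of the path. The optimised structure has H1-C1 at 1.67 Å at the transition state. The forecast of 1.38 Å for H1-C1 was 0.29 Å too short. Now the bond to N3, with N3-H1 at 1.15 Å. The forecast of 1.32 Å for N3-H1 was 0.17 Å too long. For comparison I note N3-H1 at 1.04 Å at the product end of the path. For the carbon-carbon bond I read C8-C1 at 2.32 Å at the transition state, against C8-C1 at 1.53 Å at the product end of the path. For H9 I read O9-H9 at 1.01 Å at the transition state and H9-N2 at 1.70 Å.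

What moves in the crossing itself? The calculation finds a single imaginary frequency of 1279i cm-1. H1-C1 makes up 70% of the stretching of the several forming and breaking bonds in the imaginary mode, and N3-H1 makes up 28% of the stretching of the several forming and breaking bonds in the imaginary mode. Along the path H1-C1 and N3-H1 change together. The path runs in one stage.

Around C8 the calculation has a bond order of 1.70 for C8-N2 at the transition state and a bond order of 0.84 for N3-C8. Charge crosses between the molecules: partner A has given up 0.14 e of charge at the transition state, and partner B has taken up 0.14 e of charge at the transition state.

How far has each bond come? I go through them one at a time. H1-C1 has covered 74% of the way to its product bond order at the transition state. N3-H1 has covered 67% of the way to its product bond order. C8-C1 has covered 26% of the way to its product bond order. H9-N2 has covered 5% of the way to its product bond order, and O9-H9 has covered 5% of the way to its product bond order. The several forming and breaking bonds have made 35% of their change in bond order on average. The blind forecast that the transition state would be late does not hold: the saddle point is early.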